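Begin at the reactant end of the path, before any bond has started to change, and keep the whole step in front of you: `CC(=O)[N-:6]/[N+:8](C)=[N:2]/C.C[CH:3]=[CH2:1]>>CC(=O)[N:6]1[N:8](C)[N:2](C)[C@H:3](C)[CH2:1]1`. The step drawn here, read from left to right, is a 1,3-dipolar cycloaddition of an azimine to an alkene.

What do you have at that end? You have two separate molecules. The azimine is `C/[N:2]=[N+:8](\C)[N-:6]C(C)=O`, a chain of three nitrogens: N6, N8 and N2. The alkene is `C=CC`, which is propene.

Walk along the chain with me. N6 carries the formal negative charge and bears an acetyl group, attached through its carbonyl carbon. N8, the middle atom, carries the formal positive charge and bears a methyl group. N2 is joined to N8 by a double bond as drawn, and it bears a methyl group as well. N6 and N2 are the two ends of the chain.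

Now look at the alkene. Its double bond runs between C3 and C1. C3 carries one hydrogen and a methyl group. C1 is the methylene end, with two hydrogens and no other group.

Which bonds change? Two bonds form. N2-C3 forms, and it joins the methyl-bearing end of the chain to the methyl-bearing carbon of the alkene. N6-C1 forms, and it joins the acetyl-bearing nitrogen to the methylene end. N2-N8 drops to a single bond. C3-C1 drops to a single bond. Does anything break outright? Nothing does: every atom of both reactants stays in the product.

What stands at the other end of the path? The product is `CC(=O)[N:6]1[CH2:1][C@@H:3](C)[N:2](C)[N:8]1C`, and it carries no formal charge. It holds a five-membered ring of three nitrogens and two carbons, in the order N6, N8, N2, C3, C1. Go round that ring and check the groups: the acetyl group is still on N6, and a methyl group is still on each of N8, N2 and C3. C1 remains a methylene group. C3 is a stereocentre, drawn with a defined configuration.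

You now have both ends of the path in view. Where between them does the saddle point lie?

At B3LYP-D3(BJ)/def2-SVP in the gas phase: electronic energies, counted from the complex of the two partners; a bond's progress is the share made of its change in Wiberg bond order between the path's two ends. The path computed for this step runs through the endo saddle point. 15.5 kcal/mol is the barrier, -28.0 kcal/mol the reaction energy. The saddle point in numbers: N2-C3 2.17 Å (bond order 0.38) and N6-C1 2.08 Å (bond order 0.39). There the two forming bonds have come 39% of their way on the mean; in its class, 45 steps computed alike, the median is 39% and eight of ten lie between 35% and 41%: this step lies inside that span. These steps split at their median reaction energy, -26.9 kcal/mol: the more downhill half has its saddle points at a median of 38%, the other half at 40%: in this class the bonds have come less far at the saddle points of the more downhill steps; this step is of the more downhill half. The 87 classes computed alike, cut in three by their median reaction energies: in the most downhill third (-107.9 kcal/mol to -31.5 kcal/mol) the classes' saddle points lie at a median of 27%, in the middle third at 39%, in the third at the uphill end (-9.5 kcal/mol to +39.7 kcal/mol) at 51%; this step's class, at -26.9 kcal/mol, is of the middle third; for related steps textbooks know this direction, the more downhill the earlier the saddle point, as the Hammond postulate.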